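How high is the barrier for the rearrangement of `[C-:6]#[N+:3][c:5]1ncco1` into `N#Cc1ncco1`, and how far does that number differ from level to level on one set of geometries?

The bond C5-C6 forms and the bond C5-N3 breaks, both in the same step. In the reactant the ring carbon C5 carries the isocyano group through N3; in the product it carries the cyano group through C6. C6-N3 is drawn as a triple bond on both sides, and the five-membered ring is drawn the same on both sides. The two-atom group therefore exchanges the atom by which it is attached to the ring.

The saddle point and the minima on both sides were optimised at B3LYP-D3(BJ)/def2-SVP in the gas phase. Each further level is a single point on those geometries. How high does the saddle point stand at the geometry's own level, and what separates the two sides? Unless something else is named, an energy here is an electronic energy at B3LYP-D3(BJ)/def2-SVP in the gas phase, and a barrier is counted from the reactant at its lowest located minimum. The calculation gives a 40.1 kcal/mol barrier in electronic energy above the reactant at its lowest located minimum at B3LYP-D3(BJ)/def2-SVP in the gas phase. For the two sides, it yields a reaction energy of -18.3 kcal/mol in electronic energy between the separate, relaxed molecules of the two sides at B3LYP-D3(BJ)/def2-SVP in the gas phase.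

What does a change of basis set alone give? On the same structures the step has a 37.1 kcal/mol barrier in electronic energy above the reactant at its lowest located minimum at B3LYP-D3(BJ)/6-31G(d)//B3LYP-D3(BJ)/def2-SVP in the gas phase, and its two sides come to a reaction energy of -20.1 kcal/mol in electronic energy between the separate, relaxed molecules of the two sides at B3LYP-D3(BJ)/6-31G(d)//B3LYP-D3(BJ)/def2-SVP in the gas phase. Set against the geometry's own level, in electronic energy in the gas phase, the change from B3LYP-D3(BJ)/def2-SVP to B3LYP-D3(BJ)/6-31G(d)//B3LYP-D3(BJ)/def2-SVP lowers the barrier, counted from the reactant at its lowest located minimum, by 2.9 kcal/mol.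

What comes out with another functional on the original basis set? Here the step has a 39.2 kcal/mol barrier in electronic energy above the reactant at its lowest located minimum at PBE0-D3(BJ)/def2-SVP//B3LYP-D3(BJ)/def2-SVP in the gas phase. Its two sides stand at a reaction energy of -18.5 kcal/mol in electronic energy between the separate, relaxed molecules of the two sides at PBE0-D3(BJ)/def2-SVP//B3LYP-D3(BJ)/def2-SVP in the gas phase. As for the shift, in electronic energy in the gas phase, the change from B3LYP-D3(BJ)/def2-SVP to PBE0-D3(BJ)/def2-SVP//B3LYP-D3(BJ)/def2-SVP moves the barrier, counted from the reactant at its lowest located minimum, by 0.9 kcal/mol, which counts as about the same.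

The two remaining levels differ from the geometry's own in functional and in basis set alike. What does M06-2X/def2-TZVP make of this saddle point? It yields a 37.5 kcal/mol barrier in electronic energy above the reactant at its lowest located minimum at M06-2X/def2-TZVP//B3LYP-D3(BJ)/def2-SVP in the gas phase. The two sides come out with a reaction energy of -17.5 kcal/mol in electronic energy between the separate, relaxed molecules of the two sides at M06-2X/def2-TZVP//B3LYP-D3(BJ)/def2-SVP in the gas phase. The shift has this size and direction: in electronic energy in the gas phase, the change from B3LYP-D3(BJ)/def2-SVP to M06-2X/def2-TZVP//B3LYP-D3(BJ)/def2-SVP lowers the barrier, counted from the reactant at its lowest located minimum, by 2.6 kcal/mol.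

And ωB97X-D/6-311+G(d,p), the last level on these structures? The computed step has a 37.6 kcal/mol barrier in electronic energy above the reactant at its lowest located minimum at ωB97X-D/6-311+G(d,p)//B3LYP-D3(BJ)/def2-SVP in the gas phase. For its two sides there is a reaction energy of -19.2 kcal/mol in electronic energy between the separate, relaxed molecules of the two sides at ωB97X-D/6-311+G(d,p)//B3LYP-D3(BJ)/def2-SVP in the gas phase. Finally, in electronic energy in the gas phase, the change from B3LYP-D3(BJ)/def2-SVP to ωB97X-D/6-311+G(d,p)//B3LYP-D3(BJ)/def2-SVP lowers the barrier, counted from the reactant at its lowest located minimum, by 2.5 kcal/mol.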